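The left side of `COC(=O)[C:9]#[N+:5][N-:2]C.C[CH:4]=[O:6]>>COC(=O)[C:9]1=[N:5][N:2](C)[C@H:4](C)[O:6]1` shows a methyl ester group on C9 and a methyl group on N2 in one molecule, and a methyl group and a hydrogen on C4 in the other. As drawn, from left to right, this step is a 1,3-dipolar cycloaddition of a nitrile imine to a carbonyl group.

What is each molecule? In `C[N-:2][N+:5]#[C:9]C(=O)OC` the atoms C9, N5 and N2 stand in a row, with a triple bond from C9 to N5, a formal plus charge on N5 and a formal minus charge on N2. The aldehyde `C[CH:4]=[O:6]` has a double bond from C4 to O6. The one product, `COC(=O)[C:9]1=[N:5][N:2](C)[C@H:4](C)[O:6]1`, is a neutral ring of five atoms, in the order C9, N5, N2, C4, O6.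

Which bonds are new? Two bonds form: C9-O6 joins the carbon of the row to the aldehyde oxygen, and N2-C4 joins the methylated nitrogen to the aldehyde carbon.

What is gone? No bond breaks outright. C9-N5 is drawn triple on the left and double on the right. O6-C4 drops to a single bond. The formal charges on N5 and N2 are gone.

What is new at C4? It has four different neighbours, namely O6, N2, a methyl group and a hydrogen, and the drawing gives it one configuration.

A reaction energy is the difference between the separate, relaxed molecules of the two sides; the geometries come from B3LYP-D3(BJ)/def2-SVP and stay the same at both levels; all energies are electronic energies in the gas phase. From B3LYP-D3(BJ)/def2-SVP to ωB97M-V/def2-TZVP this step's reaction energy goes from -51.7 kcal/mol to -57.1 kcal/mol; the shift is -5.4 kcal/mol. Over 67 counted steps of this class, the median shift is -5.9 kcal/mol and eight of ten fall between -7.6 kcal/mol and -4.9 kcal/mol; this step, one of those counted, lies inside that span. On a further step of the class, the class's rule gives that step's reaction energy at ωB97M-V/def2-TZVP as the one at B3LYP-D3(BJ)/def2-SVP less 5.9 kcal/mol, with a margin of 1.7 kcal/mol, that span's farthest reach from its median; what the margin covers is the shift's spread among the counted steps, not the error of either level. For this step the rule yields -51.7 kcal/mol less 5.9 kcal/mol, that is -57.6 kcal/mol, against -57.1 kcal/mol at ωB97M-V/def2-TZVP; the difference, 0.5 kcal/mol, is inside the margin.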